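Start with the groups that sit on the reacting atoms, and read them off this drawing: `COC(=O)C[C:7]#[N+:4][S-:5].c1cc([CH:6]=[CH2:3])cs1>>COC(=O)C[C:7]1=[N:4][S:5][C@@H:6](c2ccsc2)[CH2:3]1`. The step drawn here, read from left to right, is a 1,3-dipolar cycloaddition of a nitrile sulfide to an alkene.

What do you find on C7? One methylene group, and that methylene group carries a methyl ester, so the ester carbonyl stands one carbon away from C7. C7 is triply bonded to N4, which bears a formal positive charge, and N4 is bonded to S5, which bears a formal negative charge and no other substituent. You can read C7, N4 and S5 as the three-atom unit of the left-hand molecule.

And the right-hand molecule? It has a five-membered thiophene ring, and a vinyl group stands on a ring carbon that has no bond to the ring sulfur. C6 is the vinyl carbon bonded to that ring, and it bears one hydrogen. C3 is the outer vinyl carbon, and it bears two hydrogens.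

Which bonds have to change? Two new bonds form: C7-C3 joins the carbon end of the three-atom unit to the outer vinyl carbon, and S5-C6 joins the sulfur end to the vinyl carbon that carries the thiophene ring. C7-N4, a triple bond on the left, is a double bond on the right, and C3-C6 drops to a single bond.

What is new in the product? You now have a five-membered ring of C7, N4, S5, C6 and C3, with no formal charges. C7 bears the ester-carrying methylene group, C3 is a ring methylene, and C6 is a stereocentre bearing hydrogen and the thiophene ring.

Both barriers are electronic energies in the gas phase, counted from the complex of the two partners, on geometries from B3LYP-D3(BJ)/def2-SVP. Counted from the separated molecules this step's barrier at B3LYP/def2-SVP is 10.9 kcal/mol: the two first bind to a complex 1.3 kcal/mol below them, and it is from that complex that the climb to the saddle point starts; so the barriers here count from it. The depth of the complex is no sharp number here: in a double-zeta basis close partners borrow each other's basis functions, and that lowers both the complex and the transition state by a few kcal/mol against the separated molecules. At B3LYP/def2-SVP this step's barrier is 12.2 kcal/mol, at B3LYP-D3(BJ)/def2-SVP 12.0 kcal/mol: a move by -0.2 kcal/mol. Among the 667 steps of its class computed alike the median move is -2.7 kcal/mol; between -3.8 kcal/mol and -1.2 kcal/mol lie eight of ten: this step lies over the upper end of that span. A next step of this class computed alike: its barrier at B3LYP/def2-SVP plus the class's median, give or take 1.5 kcal/mol, is what to expect at B3LYP-D3(BJ)/def2-SVP: it held in eight of ten or more of these steps. This step's own sum, 9.5 kcal/mol, misses its barrier at B3LYP-D3(BJ)/def2-SVP by 2.5 kcal/mol: more than the allowance; without the median added the miss is 0.2 kcal/mol; this step is itself among the 667 steps counted.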